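`C[C:4]1(C)[C:3](=O)[O:6][C@H:1]1C(F)(F)F>>C[C:4](C)=[CH:1]C(F)(F)F.O=[C:3]=[O:6]`

`C[C:4]1(C)[C:3](=O)[O:6][C@@H:1]1c1ccoc1>>C[C:4](C)=[CH:1]c1ccoc1.O=[C:3]=[O:6]`

Each of the two reactions drawn here, read from left to right, is a loss of carbon dioxide from a beta-lactone ([2+2] cycloreversion to an alkene).

The trifluoromethyl member and the 3-furyl member start from the same ring: four atoms, C1, O6, C3 and C4, closed into a lactone. C3 is the carbonyl carbon and carries its second oxygen outside the ring. C4 carries two methyl groups. C1 carries one hydrogen and the group that varies. In both reactions two ring bonds break, C4-C3 and C1-O6, and the ring comes apart into two molecules. The C4-C1 bond rises to a double bond, and so does the O6-C3 bond.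

The one change between the two reactions is the group on C1. The trifluoromethyl member has a carbon with three fluorine atoms there. The 3-furyl member has a furan ring, five atoms with one oxygen among them, joined to C1 through a ring carbon that has no bond to the ring oxygen. Either group stands directly on a reacting atom, and none of its own bonds changes in the drawing. The products are carbon dioxide, built from C3, O6 and the carbonyl oxygen, and an alkene built on C4 and C1: `CC(C)=CC(F)(F)F` from the trifluoromethyl member and `CC(C)=Cc1ccoc1` from the 3-furyl member.

A barrier means, for both members, the height above the reactant at its lowest located minimum; two barriers that lie 1.0 kcal/mol or less apart count as too close to call; each structure is optimised at B3LYP-D3(BJ)/def2-SVP, and the harmonic frequencies are computed on it at the same level; all barriers here come from one level, B3LYP-D3(BJ)/def2-SVP, in the gas phase; 298.15 K and 1 atm, ideal gas, are the conditions of the free energies.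

In electronic energy one finds a barrier of 44.1 kcal/mol for the trifluoromethyl member and of 32.6 kcal/mol for the 3-furyl member; the gap is 11.5 kcal/mol, and the lower barrier is the 3-furyl member's.

For the trifluoromethyl member the barrier in free energy is 40.9 kcal/mol, for the 3-furyl member it is 30.3 kcal/mol: the 3-furyl member has the lower barrier, by 10.6 kcal/mol.

Going from electronic energy to free energy, the barrier of the trifluoromethyl member moves by -3.2 kcal/mol, that of the 3-furyl member by -2.3 kcal/mol; the gap, the 3-furyl member's barrier less the trifluoromethyl member's, goes from -11.5 kcal/mol to -10.6 kcal/mol: a move of 0.9 kcal/mol.

Across 196 counted pairs of 106 reactions in this class, the sizes of the moves have these medians: 3.1 kcal/mol for a barrier, 0.3 kcal/mol for a gap; for eight of ten gaps the move is 0.7 kcal/mol or less; where the gap is called in electronic energy, in 151 pairs, the order holds in free energy in 142, turns in none and is too close to call in 9; this pair is among those counted.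

As for a further pair of this class, take the gap in electronic energy as the estimate of the gap in free energy, usually to within 0.7 kcal/mol; a single barrier is another matter: its median move, 3.1 kcal/mol, is at least twice the gap's, 0.3 kcal/mol; these numbers are on the change of the kind of energy alone, not on how true the harmonic treatment is.

Worked on this pair: a move of 0.9 kcal/mol, beyond the allowance of 0.7 kcal/mol; the 3-furyl member has the lower barrier in electronic energy and in free energy alike: the order holds.

How often such an estimate holds was counted on some computed cases of the class; for further cases it may hold less often.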